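I start with the step as drawn: `CC(C)(C)c1ccc[c:2]([N+:5]#[C-:6])c1>>CC(C)(C)c1ccc[c:2]([C:6]#[N:5])c1`. C2 is a carbon of a six-membered ring, and it carries N5. N5 bears a formal plus charge. C6, its only other neighbour, bears a formal minus charge. The two ring neighbours of C2 each carry a hydrogen. A tert-butyl group stands on the ring carbon meta to C2. On the right, C2 carries C6, C6 carries N5, and the formal charges are gone. I read off the change: C2-C6 forms and C2-N5 breaks. N5 and C6 stay joined to each other in both structures. The tert-butyl group stays on its ring carbon.

As drawn, from left to right, this step is a rearrangement of an isocyanide to a nitrile.

Now I need numbers. How high is the saddle point between these two minima? How much energy lies between the two sides? How far do those numbers differ from level to level? The saddle point and the minima on both sides were optimised at B3LYP-D3(BJ)/def2-SVP. Every other level I use is a single point on those geometries. Barriers are counted from the reactant at its lowest located minimum; unless something else is named they are given in electronic energy, in the gas phase, at B3LYP-D3(BJ)/def2-SVP.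

I take the geometry's own level now. The calculation finds a barrier of 42.1 kcal/mol in electronic energy above the reactant at its lowest located minimum at B3LYP-D3(BJ)/def2-SVP in the gas phase. For the whole step I note a reaction energy of -19.2 kcal/mol in electronic energy between the separate, relaxed molecules of the two sides at B3LYP-D3(BJ)/def2-SVP in the gas phase.

That is my reference. My next level keeps the basis set and changes the functional. On those same geometries the calculation yields a barrier of 41.2 kcal/mol in electronic energy above the reactant at its lowest located minimum at PBE0-D3(BJ)/def2-SVP//B3LYP-D3(BJ)/def2-SVP in the gas phase. The whole step stands at a reaction energy of -19.8 kcal/mol in electronic energy between the separate, relaxed molecules of the two sides at PBE0-D3(BJ)/def2-SVP//B3LYP-D3(BJ)/def2-SVP in the gas phase. Going from B3LYP-D3(BJ)/def2-SVP to PBE0-D3(BJ)/def2-SVP//B3LYP-D3(BJ)/def2-SVP, in electronic energy in the gas phase, moves the barrier, counted from the reactant at its lowest located minimum, by 0.9 kcal/mol, which counts as about the same.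

I commit to one more level, which changes the functional and also the basis set. Again I keep the optimised structures. On those same geometries I get a barrier of 37.1 kcal/mol in electronic energy above the reactant at its lowest located minimum at ωB97M-V/def2-TZVP//B3LYP-D3(BJ)/def2-SVP in the gas phase. For the step as a whole I write down a reaction energy of -19.7 kcal/mol in electronic energy between the separate, relaxed molecules of the two sides at ωB97M-V/def2-TZVP//B3LYP-D3(BJ)/def2-SVP in the gas phase. Going from B3LYP-D3(BJ)/def2-SVP to ωB97M-V/def2-TZVP//B3LYP-D3(BJ)/def2-SVP, in electronic energy in the gas phase, lowers the barrier, counted from the reactant at its lowest located minimum, by 5.0 kcal/mol.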